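`[CH2:4]=[NH+:5][CH2-:3].C[C:9]#[C:7]c1ccco1`

The bonds to make are C4-C9 and C3-C7, and the reaction as drawn is `[CH2:4]=[NH+:5][CH2-:3].C[C:9]#[C:7]c1ccco1>>C[C:9]1=[C:7](c2ccco2)[CH2:3][NH:5][CH2:4]1`. One partner is a chain of three atoms: C4 is a methylene carbon double-bonded to N5, N5 carries a hydrogen and a formal plus charge, and N5 is joined to C3, a methylene carbon with a formal minus charge. The other partner is an alkyne: C9 carries a methyl group, C7 carries a furan ring, and a triple bond joins the two.

As drawn, from left to right, this step is a 1,3-dipolar cycloaddition of an azomethine ylide to an alkyne.

No bond has to be broken outright. In the drawing, C4-N5 drops to a single bond and C9-C7 drops to a double bond. C3 and C4 are the ends of the chain, and C7 and C9 are the ends of the triple bond, so a ring closes, with the furan-bearing carbon joined to C3 and the methyl-bearing carbon joined to C4. The drawn product has a five-membered ring of C9, C7, C3, N5 and C4, in which N5 sits between C3 and C4, with its hydrogen and no formal charge. The methyl group and the furan ring take no part in the drawn bond changes.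

Now to the path. A word on terms: unless something else is named, an energy here is an electronic energy at B3LYP-D3(BJ)/def2-SVP in the gas phase and a barrier is counted from the complex of the two partners. Likewise, by bond order is meant the Wiberg bond order in the IAO basis, by charge the IAO charge. The atoms to watch are C4 and C9 on one side of the ring-to-be, and C3 and C7 on the other.

In the calculation, 1% of the way along the stretch of the path in which the bonds change, the electronic energy at B3LYP-D3(BJ)/def2-SVP in the gas phase lies 2.6 kcal/mol above the complex of the two partners; C4-C9 measures 2.86 Å (bond order 0.06), C3-C7 measures 2.90 Å (0.05).

Where on this path does the transition state lie? The transition state lies at 27% of the stretch of the path in which the bonds change.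

How high is it? The calculation finds a barrier that comes to 3.9 kcal/mol above the complex of the two partners, in electronic energy at B3LYP-D3(BJ)/def2-SVP in the gas phase. Beside that stands a barrier that comes to 4.7 kcal/mol above the complex of the two partners, in electronic energy at ωB97M-V/def2-TZVP//B3LYP-D3(BJ)/def2-SVP in the gas phase.

How far have the two new bonds got at the transition state? The two forming bonds have made 16% of their change in bond order at the transition state, on average: by that measure (under 40% early, over 60% late) it is early; where it lies on the way, in per cent of the stretch, is another measure.

Look again at C4-C9 and C3-C7. 48% of the way along the stretch of the path in which the bonds change, the electronic energy at B3LYP-D3(BJ)/def2-SVP in the gas phase lies 0.3 kcal/mol below the complex of the two partners; C4-C9 measures 2.23 Å (bond order 0.44), C3-C7 measures 2.34 Å (0.38).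

The path goes on beyond the point at 48% of that stretch: the energy there is still 77.7 kcal/mol above the minimum at the product end of the path. For the whole step, the calculation gives a reaction energy that comes to -78.0 kcal/mol between the minima at the two ends of the path, in electronic energy at B3LYP-D3(BJ)/def2-SVP in the gas phase.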